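A: The forecaster saw the structures, the bonds that change, the level, the medium and what was asked. It had no energy, no length and no bond order from the calculation. The step as drawn is `C[S@:8]([CH2:3][CH:6]=[CH2:7])=[N:4]C(=O)c1ccccc1>>C[S:8][N:4](C(=O)c1ccccc1)[CH2:7][CH:6]=[CH2:3]`.

B: What do we call it?

A: As drawn, from left to right, this step is a [2,3] rearrangement of an allyl sulfilimine to an N-allyl sulfenamide.

B: Walk me through the atoms.

A: S8 carries a methyl group and the allyl chain, which it holds through C3. S8 is drawn double-bonded to N4, and N4 bears the benzoyl group. The only ring in either drawing is the six-membered benzene ring of that group. C3-S8 breaks and C7-N4 forms. C7-C6 drops to a single bond, and C6-C3 rises to a double bond. Sulfur and nitrogen stay joined, by a double bond on the left and by a single bond on the right.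

B: What did the forecaster make of the energy balance?

A: The forecaster reasoned that the reactant carried charge separation in its sulfur-nitrogen ylide arrangement. It reasoned that the product had normal single bonds at nitrogen and an intact alkene, and that the step should be clearly exergonic.

B: And the geometry of the saddle point?

A: The forecaster concluded that a step with such a driving force should have an early transition state. It expected the breaking C3-S8 bond to be stretched only moderately and the forming C7-N4 bond to be still long.

B: Did the benzoyl group enter the argument?

A: The forecaster thought that this group should delocalize the nitrogen lone pair into the carbonyl, and that this should raise the barrier somewhat. It also reasoned that the same group should stabilize the negative charge on nitrogen, and that the soft sulfur would readily release the allyl carbon. It then inferred one barrier and two distances from these arguments.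

B: Which number do we take up now?

A: The climb. What follows is free energy (low modes after Grimme, 1 atm) at M06-2X/def2-TZVP on geometries from B3LYP-D3(BJ)/def2-SVP in the gas phase wherever nothing else is named, with each barrier counted from the minimum at the reactant end of the path.

B: How does it look across the functionals?

A: In the calculation, the barrier in free energy (low modes after Grimme, 1 atm) above the minimum at the reactant end of the path in the gas phase, always with the saddle point and the minima on both sides as optimised at B3LYP-D3(BJ)/def2-SVP, comes to 10.8 kcal/mol at B3LYP-D3(BJ)/def2-SVP, 13.9 kcal/mol at PBE0-D3(BJ)/def2-SVP, 18.0 kcal/mol at ωB97X-D/6-311+G(d,p), 21.3 kcal/mol at ωB97X-D/def2-TZVP and 20.2 kcal/mol at M06-2X/def2-TZVP. The blind forecast of 21.0 kcal/mol for the barrier in free energy (low modes after Grimme, 1 atm) above the minimum at the reactant end of the path at M06-2X/def2-TZVP//B3LYP-D3(BJ)/def2-SVP in the gas phase came out 0.8 kcal/mol too high, which counts as a hit.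

B: And the far end of the step?

A: The step comes with a reaction energy of -16.7 kcal/mol in free energy (low modes after Grimme, 1 atm) between the minima at the two ends of the path at M06-2X/def2-TZVP//B3LYP-D3(BJ)/def2-SVP in the gas phase.

B: Now the bond to sulfur.

A: The optimised structures give C3-S8 measuring 1.89 Å at the reactant end of the path and C3-S8 measuring 2.42 Å at the transition state. The forecast of 2.35 Å for C3-S8 came out 0.07 Å too short, which counts as a hit.

B: The bond to nitrogen?

A: For that one they give C7-N4 measuring 1.47 Å at the product end of the path and C7-N4 measuring 2.31 Å at the transition state. The forecast of 2.15 Å for C7-N4 came out 0.16 Å too short.

B: What connects the two ends of the path?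

A: The path runs in one stage, and the saddle point has a single imaginary frequency of 242i cm-1.

B: How is that motion shared out?

A: C7-N4 makes up 65% of the stretching of the two forming and breaking bonds in the imaginary mode, and C3-S8 makes up 35% of the stretching of the two forming and breaking bonds in the imaginary mode.

B: What do the electrons do at that point?

A: Bond orders are Wiberg bond orders in the IAO basis and charges are IAO charges, at B3LYP-D3(BJ)/def2-SVP. The saddle point shows a C7-N4 bond order of 0.27 at the transition state and a C3-S8 bond order of 0.40. Along the allyl chain it shows a C6-C3 bond order of 1.42 and a C7-C6 bond order of 1.54. At one end of that chain the calculation has C3 with a charge of -0.35 e at the reactant end of the path and C3 with a charge of -0.26 e at the transition state. At the other end it has C7 with a charge of -0.27 e at the reactant end of the path and C7 with a charge of -0.20 e at the transition state.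

B: In what sequence do the two main bonds change?

A: Along the path C3-S8 changes before C7-N4, and at the transition state, C7-N4 is less advanced than C3-S8.

B: How far along are they at the saddle point?

A: C7-N4 has covered 27% of the way to its product bond order at the transition state, and C3-S8 has covered 52% of the way to its product bond order. The two forming and breaking bonds have made 39% of their change in bond order on average. The blind forecast that the transition state would be early holds: the saddle point is early.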